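In `C/[C:6](=[CH:9]/[C:1](C1CCC1)=[O:8])[O:4][CH:2]=O>>C[C:6](/[CH:9]=[C:1](/C1CCC1)[O:8][CH:2]=O)=[O:4]` the bond to make is O8-C2 and the bond to break is O4-C2. As drawn, from left to right, this step is a 1,5-shift of an acyl group between the two oxygens of an enol ester of a 1,3-dicarbonyl compound.

Start with the reactant, `C/[C:6](=[CH:9]/[C:1](=[O:8])C1CCC1)[O:4][CH:2]=O`. Its backbone runs from a methyl group through C6, C9 and C1 to O8. C6 carries that methyl group and O4, and a double bond joins it to C9. C9 bears one hydrogen and links C6 to C1. C1 carries a cyclobutyl group, and a double bond joins it to O8, so this end of the backbone is a ketone. The cyclobutyl group is a saturated ring of four carbons. O4 is the ester oxygen and links C6 to C2. C2 is the carbon of a formyl group: it bears one hydrogen and a carbonyl oxygen that has no label. The acyl group that moves is therefore a formyl group. The double bond between C6 and C9 is drawn with O4 and C1 on one side and the methyl group on the other.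

Now the product, `C[C:6](=[O:4])/[CH:9]=[C:1](\[O:8][CH:2]=O)C1CCC1`. C2 sits on O8, and O4 has lost its link to C2. Four further bonds change their drawn order along the backbone. C1-C9 rises to a double bond. C6-O4 rises to a double bond. O8-C1 drops to a single bond. C9-C6 drops to a single bond. The ketone now stands at C6, next to the methyl group, and the enol ester stands at C1, next to the cyclobutyl group. The double bond between C1 and C9 is drawn with O8 and C6 on one side and the cyclobutyl group on the other. C2 keeps its hydrogen and its carbonyl oxygen in this step. No bond of the methyl group or of the cyclobutyl group changes. Reactant and product are isomers: they differ in which oxygen holds the formyl group and in which end of the backbone is the ketone.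

How far a bond has come means the share that it has made of its change in Wiberg bond order between the path's two ends; energies are electronic, at B3LYP-D3(BJ)/def2-SVP, in the gas phase, counted from the minimum at the reactant end of the path. 10.3 kcal/mol up to the saddle point, -0.1 kcal/mol from end to end of the path. The saddle point has O8-C2 at 1.67 Å (bond order 0.54) and O4-C2 at 1.68 Å (bond order 0.54). 50%: so far, on the mean, the two forming and breaking bonds have come at the saddle point; over 73 steps of the class, computed alike, the median is 50%, and the middle eight tenths run from 49% to 51%: this step lies at that median. Of these steps the half with a reaction energy of +0.3 kcal/mol or under has its saddle points at a median of 50%, the other half at 51%: within a point of each other: in this class the two halves do not part; this step is of the half with the lower reaction energies. Beside two other classes computed alike, from the most downhill on, each with its median reaction energy and the median of how far the bonds have come at its saddle points: an epoxidation of an alkene by a peracid (the Prilezhaev reaction), 120 steps: -52.6 kcal/mol, 28%; a 1,3-dipolar cycloaddition of an azimine to an alkene, 45 steps: -26.9 kcal/mol, 39%; this step's class, 73 steps: +0.3 kcal/mol, 50%. A next step of this step's class has one point to allow for around the class's median: eight of ten or more of its steps keep within that.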